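The azide `C[Si](C)(C)[N:6]=[N+:8]=[N-:3]` carries a trimethylsilyl group on N6, one end of its chain of three nitrogen atoms. Silicon holds three methyl groups and is bonded directly to N6. N8 is the middle atom of the chain, with a formal positive charge, and N3 is the other end, with a formal negative charge and no substituent. The alkyne `Brc1ccc([C:7]#[CH:4])cc1` has its triple bond between C4 and C7: C7 bears a phenyl ring with a bromine atom para to the alkyne, and C4 bears one hydrogen atom. Each molecule thus brings two reacting ends that are different from each other: a substituted N6 and a bare N3, an aryl-bearing C7 and a hydrogen-bearing C4. The reaction as drawn is `C[Si](C)(C)[N:6]=[N+:8]=[N-:3].Brc1ccc([C:7]#[CH:4])cc1>>C[Si](C)(C)[n:6]1[n:8][n:3][c:7](-c2ccc(Br)cc2)[cH:4]1`. The step drawn here, read from left to right, is a 1,3-dipolar cycloaddition of an azide to an alkyne. Two bonds form, N6-C4 and N3-C7. The drawing pairs N6 with C4 and N3 with C7. Read around the ring of the product `C[Si](C)(C)[n:6]1[cH:4][c:7](-c2ccc(Br)cc2)[n:3][n:8]1`, the atoms run N6, N8, N3, C7, C4 and back to N6. Its ring atoms are the three nitrogen atoms of the azide and the two carbon atoms of the triple bond, and it carries no formal charges as drawn. The silyl group stands on N6, right next to the carbon that bears hydrogen, and the bromophenyl group stands on C7, right next to N3. N6-N8, N8-N3 and C4-C7 remain as bonds of the ring.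

For the energies along the path, the setting, unless another is named: electronic energy, B3LYP-D3(BJ)/def2-SVP, the gas phase, with a barrier measured from the complex of the two partners. For the bonds, charges are IAO charges and bond orders are Wiberg bond orders in the IAO basis. The pairs to watch along the path are N6 with C4 and N3 with C7. Once 1% of the stretch of the path in which the bonds change lies behind, the electronic energy at B3LYP-D3(BJ)/def2-SVP in the gas phase has come to 17.0 kcal/mol above the complex of the two partners; N6-C4 measures 2.41 Å (bond order 0.08), N3-C7 measures 2.58 Å (0.06). Where does the transition state lie? The transition state comes at 32% of the stretch of the path in which the bonds change. How high does the path stand there? The calculation gives a 24.0 kcal/mol barrier at B3LYP-D3(BJ)/def2-SVP in the gas phase, in electronic energy, above the complex of the two partners. Beside it stands a 27.1 kcal/mol barrier at ωB97M-V/def2-TZVP//B3LYP-D3(BJ)/def2-SVP in the gas phase, in electronic energy, above the complex of the two partners. How far have the two forming bonds come at that point? Early or late is judged here by the bond orders: on average the two forming bonds have come 23% of their way at the transition state (early under 40%, late over 60%), which makes it early; the place on the way, in per cent of the stretch, is a second measure. Along the path the bonds change in one stage. Then the same two pairs, N6 with C4 and N3 with C7, come up again. Once 73% of the stretch of the path in which the bonds change lies behind, the electronic energy at B3LYP-D3(BJ)/def2-SVP in the gas phase has come to 7.4 kcal/mol below the complex of the two partners; N6-C4 measures 1.67 Å (bond order 0.94), N3-C7 measures 1.77 Å (0.88). The point at 73% of that stretch is not the path's end: its energy stands 54.1 kcal/mol above the minimum at the product end of the path. The whole path carries a reaction energy of -61.5 kcal/mol at B3LYP-D3(BJ)/def2-SVP in the gas phase, in electronic energy, between the minima at the two ends of the path.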